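How high is the barrier of the step `c1(cc2c(c(C(O)=O)cn(C)c2cc1N1CCN(CC1)c1ncccc1)=O)N[C:5](=[O:8])[O:7][C:6]([CH3:1])(C)C>>[C:5]([OH:8])(=[O:7])Nc1cc2c(cc1N1CCN(CC1)c1ccccn1)n(C)cc(c2=O)C(O)=O.C[C:6](=[CH2:1])C`, and how long are O8-H1 and O7-C6 at its transition state?

The forecaster pictured O8 taking H1 from a methyl group of the tert-butyl unit during the breaking of O7-C6. This is a loss of isobutene from a tert-butyl carbamate.

The drawn structures give the frame for this. In the reactant, C5 carries O8 by a double bond and O7 by a single bond, and it is also bonded to the ring-bound nitrogen. O7 joins C6, which bears C1 and two further methyl groups, and H1 sits on C1. One bond forms, O8-H1, and two break, O7-C6 and C1-H1. In the products, C5-O8 drops to a single bond, C5-O7 turns into a double bond and C6-C1 becomes double. The piperazine ring, the pyridine ring and the carboxylic acid group appear unchanged on both sides.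

The forecaster reasoned that O7-C6 would stretch well ahead of the proton transfer. It reasoned that C6 would develop carbocation character and that the carbamate would carry growing negative charge. The forecaster thought the three substituents on C6 would stabilise this ion-pair-like structure. The forecaster argued that the nitrogen lone pair should make O8 a better base. The forecaster judged that the same lone pair should make the departing carbamate a somewhat poorer leaving group. The forecaster argued that charge separation would find no stabilisation in the gas phase. The forecaster concluded that the barrier should lie close to that of a tert-butyl ester.

For the geometry, the forecaster reasoned that O7-C6 should be very long at the transition state since the tert-butyl fragment would be largely cation-like. The forecaster assumed that the basic oxygen would not need to capture H1 completely at the saddle point. The forecaster expected H1 to sit between C1 and O8 and slightly nearer C1.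

The answer comes from the calculation. The source of the energies and coordinates is OrbMol v2 (a neural network potential). The potential imitates ωB97M-V with def2-TZVPD. A small network taught on like steps at the potential's target DFT level adjusted the electronic energies and left the geometries unchanged. Counting starts at the minimum on the reactant side, with gas-phase electronic energy.

The step has a 41.1 kcal/mol barrier. The blind guess of 40.0 kcal/mol for the barrier turned out 1.1 kcal/mol too low. The same calculation reports a reaction energy that comes to 12.8 kcal/mol between the path's two minima, the products staying together as one complex. One starting conformer stands behind the barrier.

Next comes the bonding at the transition state, and GFN2-xTB supplied the Wiberg bond orders. Around C5 stand C5-O8 with a bond order of 1.34 at the saddle point and C5-O7 with a bond order of 1.44. Around C6 stand C6-C1 with a bond order of 1.36 and O7-C6 with a bond order of 0.19. Around H1 stand C1-H1 with a bond order of 0.54 and O8-H1 with a bond order of 0.28.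

The lengths answer the remaining part of the question. For the carbon-oxygen bond that breaks, the optimised structures have O7-C6 of length 1.47 Å at the path's reactant end and O7-C6 at 2.22 Å in the transition state. The forecast of 2.40 Å for O7-C6 came out 0.18 Å too long. For the bond that H1 leaves, the computed geometries have C1-H1 at 1.09 Å in the path's first minimum and C1-H1 at 1.26 Å at the transition state. For the bond that forms, the computation yields an O8-H1 length of 0.98 Å in the path's last minimum and O8-H1 at 1.40 Å at the saddle point. The forecast of 1.30 Å for O8-H1 was 0.10 Å too short. Zero-point energy is missing from the electronic energies, and a hydrogen moves in this step.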